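`CO[CH:5]=[C:9]=O.CC(C)[CH:3]=[C:8]=O`

Bonds to make and bonds to take down, by label: C5-C8 forms, C9-C3 forms, C5-C9 drops to a single bond, and C3-C8 drops to a single bond. All four belong to one step, drawn as `CO[CH:5]=[C:9]=O.CC(C)[CH:3]=[C:8]=O>>CO[C@H:5]1[C:9](=O)[C@H:3](C(C)C)[C:8]1=O`.

One molecule is methoxyketene, `CO[CH:5]=[C:9]=O`. C5 carries a hydrogen and the methoxy group, whose oxygen is bonded directly to it, and C5 is double-bonded to C9. C9 holds no hydrogen: it is double-bonded to C5 on one side and to its own oxygen on the other. The second molecule is isopropylketene, `CC(C)[CH:3]=[C:8]=O`. C3 carries a hydrogen and the isopropyl group, which joins it through a carbon, and C3 is double-bonded to C8. C8 also holds no hydrogen, and it is double-bonded to C3 on one side and to its own oxygen on the other. The two molecules share a skeleton and differ in the group. Each new link joins the group-bearing carbon of one molecule to the oxygen-bearing carbon of the other.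

The product, `CO[C@H:5]1[C:9](=O)[C@H:3](C(C)C)[C:8]1=O`, is a four-membered carbon ring with two ketone groups. Going round the ring, the atoms run C5, C9, C3, C8 and back to C5. C9 and C8 are the two ketone carbons, each with the oxygen it brought along. C5 still has its hydrogen and the methoxy group, and C3 still has its hydrogen and the isopropyl group. The two groups therefore end up on ring carbons that share no bond: C9 stands between them on one side, C8 on the other. Both C5 and C3 are drawn with defined stereochemistry in the product. The methoxy and isopropyl groups themselves are unchanged as drawn.

40 reactions that we have computed ourselves make up a card of this reaction's class: each, as drawn, a [2+2] cycloaddition of two ketenes to a cyclobutane-1,3-dione, each with a path that joins its two ends; all of them pair two ketenes with at most one group each. The level is ωB97M-V/def2-TZVP//B3LYP-D3(BJ)/def2-SVP in the gas phase, the energies are electronic, and a barrier counts from the separated molecules. Eight of ten barriers of the card lie between 8.6 kcal/mol and 20.6 kcal/mol; the median is 16.1 kcal/mol. With each member left out in turn, the median of the others misses its barrier by 4.3 kcal/mol on the mean and comes within two kcal/mol for 25% of them. Left out in its turn, this reaction is given 16.5 kcal/mol. The barrier from the calculation itself is 15.6 kcal/mol. Against the card's middle eight tenths this barrier lies inside the span. The estimate missed by 0.9 kcal/mol, too high; that is smaller than the card's mean error of 4.3 kcal/mol. At the saddle point, for C5-C8 the card's middle eight tenths run from 1.70 Å to 1.91 Å, the card's estimate is 1.75 Å, the calculated length 1.76 Å; for C9-C3 the card's middle eight tenths run from 2.57 Å to 2.84 Å, the card's estimate is 2.70 Å, the calculated length 2.74 Å. By how far its bonds have changed, this is an early transition state.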